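How high is the barrier when the silyl group moves from one oxygen to the other in this molecule, and what does the transition state look like?

Let us begin with what the forecaster could see and what it could not. It had the structures, the bonds that change, the level and the medium, and it had no number from the calculation. You can stand in the same place. The step as drawn runs `COc1ccc([C:4](=[O:3])/[CH:9]=[CH:1]\[O:2][SiH3:8])cc1>>COc1ccc(/[C:4]([O:3][SiH3:8])=[CH:9]/[CH:1]=[O:2])cc1`. The step drawn here, read from left to right, is a 1,5-shift of a silyl group between the two oxygens of a silyl enol ether of a 1,3-dicarbonyl compound.

Read the left side slowly. Si8 sits on O2, and O2 sits on C1. C1 is joined by a double bond to C9, C9 is joined to C4, and C4 carries O3 as a carbonyl oxygen along with the aryl ring and its methoxy group. On the right side Si8 sits on O3. O3-Si8 forms and O2-Si8 breaks. Between the two oxygens the chain reshuffles its bonds: C4-C9 rises to a double bond, C1-O2 rises to a double bond, O3-C4 drops to a single bond and C9-C1 drops to a single bond.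

The forecaster reasoned that silicon would expand to a five-coordinate arrangement on its way across. It pictured O2 and O3 in the two apical positions, with the three hydrogens in the equatorial plane. The forecaster concluded that the double bonds of the chain would shift in one cyclic passage with the migration. It argued that the two sides of the step should be of comparable stability. That should put the transition state at the midpoint of the path. The forecaster expected O3-Si8 and O2-Si8 to be stretched roughly equally there, with O3-Si8 marginally shorter than O2-Si8. The forecaster reasoned that the methoxy-bearing aryl group would make O3 a good nucleophile toward silicon. It expected that to lower the barrier. A small silyl group should keep the barrier down as well.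

Now for the height of the climb. The level is ωB97M-V/def2-TZVP//B3LYP-D3(BJ)/def2-SVP in the gas phase and the energies are given in electronic energy, unless something else is named; a barrier is counted from the reactant at its lowest located minimum. Going from `COc1ccc(C(=O)/C=C\O[SiH3])cc1` to `COc1ccc(/C(=C/C=O)O[SiH3])cc1`, the calculation finds a barrier in electronic energy above the reactant at its lowest located minimum at ωB97M-V/def2-TZVP//B3LYP-D3(BJ)/def2-SVP in the gas phase that comes to 4.3 kcal/mol. The blind forecast of 14.0 kcal/mol for the barrier in electronic energy above the reactant at its lowest located minimum at ωB97M-V/def2-TZVP//B3LYP-D3(BJ)/def2-SVP in the gas phase was 9.7 kcal/mol too high. The step as a whole carries a reaction energy in electronic energy between the separate, relaxed molecules of the two sides at ωB97M-V/def2-TZVP//B3LYP-D3(BJ)/def2-SVP in the gas phase that comes to 1.4 kcal/mol.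

Next come the two silicon-oxygen distances, taken one at a time. On the side of O2, the path begins with an O2-Si8 distance of 1.72 Å at the reactant end of the path, and the transition state stands at an O2-Si8 distance of 1.90 Å at the transition state. The forecast of 1.96 Å for O2-Si8 was 0.06 Å too long, which counts as a hit. On the side of O3, the path closes with an O3-Si8 distance of 1.73 Å at the product end of the path, and the transition state has an O3-Si8 distance of 1.90 Å at the transition state. The forecast of 1.93 Å for O3-Si8 was 0.03 Å too long, which counts as a hit. O3-Si8 at the transition state, 1.90 Å, and O2-Si8, 1.90 Å, are about the same.

What about the bonds of the chain, and how far has each one moved? The bond orders are of Wiberg's kind, in the IAO basis and the charges are IAO charges, at B3LYP-D3(BJ)/def2-SVP. The transition state has a bond order of 1.30 for C4-C9 at the transition state and a bond order of 1.43 for C9-C1. Beside them stand a bond order of 1.40 for C1-O2 and a bond order of 1.36 for O3-C4. Silicon itself holds a bond order of 0.47 for O3-Si8 and a bond order of 0.48 for O2-Si8. Along the path, O3-Si8 has covered 60% of the way to its product bond order, and O2-Si8 has covered 41% of the way to its product bond order. The two forming and breaking bonds have made 51% of their change in bond order on average. The same point has a synchronicity of 0.81 at the transition state. The blind forecast that the transition state would be central holds: this is a central transition state.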